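`[F-:3].C=C[CH2:8][F:1]`

Let us start with what is drawn on the board. The substrate `C=CCF` carries its fluorine F1 on the methylene carbon C8, and next to C8 sits a vinyl group. The other partner is a bare fluoride ion, `[F-]`. In the step F3-C8 forms and C8-F1 breaks, and the molecule that comes out is drawn just like the one that went in.

What would one say with no computer at hand? The forecaster reasoned that entering and leaving group are the same element in the same surroundings, so that the two sides should lie at the same energy. For the climb, the forecaster argued that a primary carbon should leave room for the incoming ion. It thought that the neighbouring vinyl group would spread out the charge at the saddle point and should ease the exchange. Against that, the forecaster judged that fluoride should be a reluctant leaving group, and that a polar medium would hold on to the free ion.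

Now we need an energy, and with it a convention: barriers are counted from the separated molecules; the geometries were optimised in that medium too; unless something else is named they are given in electronic energy, in a conductor-like polarizable continuum model of acetonitrile, at ωB97M-V/def2-TZVP//B3LYP-D3(BJ)/ma-def2-SVP (with p functions on hydrogen). For this exchange the calculation gives a barrier in electronic energy above the separated molecules at ωB97M-V/def2-TZVP//B3LYP-D3(BJ)/ma-def2-SVP (with p functions on hydrogen) in a conductor-like polarizable continuum model of acetonitrile that comes to 18.8 kcal/mol. The blind forecast of 20.0 kcal/mol for the barrier in electronic energy above the separated molecules at ωB97M-V/def2-TZVP//B3LYP-D3(BJ)/ma-def2-SVP (with p functions on hydrogen) in a conductor-like polarizable continuum model of acetonitrile came out 1.2 kcal/mol too high, which counts as a hit. On the balance between the two sides, the blind forecast of 0.0 kcal/mol for the reaction energy in electronic energy between the separate, relaxed molecules of the two sides at ωB97M-V/def2-TZVP//B3LYP-D3(BJ)/ma-def2-SVP (with p functions on hydrogen) in a conductor-like polarizable continuum model of acetonitrile came out exactly right, which counts as a hit.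

From where do we count? The ion and the substrate form a complex on the way in, and from that starting point we find a barrier in electronic energy above the complex of the two partners at ωB97M-V/def2-TZVP//B3LYP-D3(BJ)/ma-def2-SVP (with p functions on hydrogen) in a conductor-like polarizable continuum model of acetonitrile that comes to 22.5 kcal/mol. At the level of the geometries, counted from the complex of the two partners the barrier in electronic energy at B3LYP-D3(BJ)/ma-def2-SVP (with p functions on hydrogen) in a conductor-like polarizable continuum model of acetonitrile is 1.2 kcal/mol higher than counted from the separated molecules. Keep basis-set superposition in mind: with a double-zeta basis, partners that sit close use each other's basis functions, so the complex and the saddle point both come out a few kcal/mol too low relative to the separated molecules.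

Next we keep the geometries and change only the level. Side by side, the barrier in electronic energy above the separated molecules in a conductor-like polarizable continuum model of acetonitrile, always with the saddle point and the minima on both sides as optimised at B3LYP-D3(BJ)/ma-def2-SVP (with p functions on hydrogen), comes to 20.3 kcal/mol at B3LYP-D3(BJ)/ma-def2-SVP (with p functions on hydrogen), 16.1 kcal/mol at B3LYP-D3(BJ)/def2-TZVP, 23.7 kcal/mol at M06-2X/def2-TZVP, 19.2 kcal/mol at PBE0-D3(BJ)/def2-TZVP and 18.8 kcal/mol at ωB97M-V/def2-TZVP.

The medium comes at the end of our round. For the medium of the geometries, going from the gas phase to a conductor-like polarizable continuum model of acetonitrile at B3LYP-D3(BJ)/ma-def2-SVP (with p functions on hydrogen), both on the geometries optimised in a conductor-like polarizable continuum model of acetonitrile, in electronic energy, raises the barrier, counted from the separated molecules, by 23.9 kcal/mol. With the second continuum, going from the gas phase to a conductor-like polarizable continuum model of dichloromethane at B3LYP-D3(BJ)/ma-def2-SVP (with p functions on hydrogen), both on the geometries optimised in a conductor-like polarizable continuum model of acetonitrile, in electronic energy, raises the barrier, counted from the separated molecules, by 22.0 kcal/mol. With the third, going from the gas phase to a conductor-like polarizable continuum model of water at B3LYP-D3(BJ)/ma-def2-SVP (with p functions on hydrogen), both on the geometries optimised in a conductor-like polarizable continuum model of acetonitrile, in electronic energy, raises the barrier, counted from the separated molecules, by 24.3 kcal/mol.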